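All four paths share their starting structures, the diene `Br/[CH:8]=[CH:4]/[CH:2]=[CH2:5]` and the dienophile `O=C[C:1](F)=[CH2:6]`, and they share the outline of what happens to them. In the diene, bromine stands on C8, and the chain runs on through C4 and C2 to the methylene end at C5. In the dienophile, C1 carries the fluorine and the formyl group, and C6 is the methylene end. Two new carbon-carbon bonds form between the two molecules, and the reacting atoms form a ring of six atoms at every transition state. In the drawn products, C2-C4 rises to a double bond, while C5-C2, C4-C8 and C6-C1 each drops to a single bond.

The fork lies in which ends meet. The ortho connection, drawn for the exo ortho path as `Br/[CH:8]=[CH:4]/[CH:2]=[CH2:5].O=C[C:1](F)=[CH2:6]>>O=C[C@@:1]1(F)[C@H:8](Br)[CH:4]=[CH:2][CH2:5][CH2:6]1`, joins C5 to C6 and C8 to C1: C5-C6 forms and C8-C1 forms. The carbons bearing bromine and fluorine are then neighbours in the ring. The meta connection, drawn for the endo meta path as `Br/[CH:8]=[CH:4]/[CH:2]=[CH2:5].O=C[C:1](F)=[CH2:6]>>O=C[C@@:1]1(F)[CH2:5][CH:2]=[CH:4][C@@H:8](Br)[CH2:6]1`, joins the ends the other way round: C5-C1 forms and C8-C6 forms, and C6 stands between the carbons bearing bromine and fluorine. Each connection is reached by two paths, one endo and one exo, with the formyl group as the reference: on an endo path it points towards the diene's two inner carbons, on an exo path away from them. The four names are exo ortho, endo meta, endo ortho and exo meta.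

Throughout, by bond order is meant the Wiberg bond order in the IAO basis, at B3LYP-D3(BJ)/def2-SVP. Three questions are open. How far has each new bond come at each transition state? How high is each barrier? And does one of the four stand apart?

Start with the exo ortho path. Its saddle point has C5-C6 at 2.01 Å and C8-C1 at 2.66 Å at the transition state of the exo ortho path. C5-C6 has made 49% of its change in bond order, and C8-C1 has made 18% of its change in bond order. The endo meta path brings the other connection into play, and its optimised structure has C5-C1 at 2.44 Å and C8-C6 at 2.10 Å at the transition state of the endo meta path. C5-C1 has made 24% of its change in bond order, and C8-C6 has made 43% of its change in bond order. The endo ortho path returns to the bonds of the ortho connection, with a saddle point showing C5-C6 at 2.00 Å and C8-C1 at 2.67 Å at the transition state of the endo ortho path. C5-C6 has made 49% of its change in bond order, and C8-C1 has made 16% of its change in bond order. The exo meta path completes the set, with C5-C1 at 2.44 Å and C8-C6 at 2.11 Å at the transition state of the exo meta path. C5-C1 has made 24% of its change in bond order, and C8-C6 has made 43% of its change in bond order.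

With all four saddle points in view, their heights can be set side by side. Here the level is ωB97M-V/def2-TZVP//B3LYP-D3(BJ)/def2-SVP in the gas phase, energies are told in electronic energy and a barrier is measured from the separated molecules, save where something else is named. In rising order of the barrier in electronic energy above the separated molecules at ωB97M-V/def2-TZVP//B3LYP-D3(BJ)/def2-SVP in the gas phase: the endo ortho path, 17.5 kcal/mol, and the endo meta path, 17.9 kcal/mol, and the exo meta path, 18.1 kcal/mol, and the exo ortho path, 18.1 kcal/mol, about the same. The spread across the series comes to a range of 0.6 kcal/mol between the lowest and the highest value of the barrier in electronic energy above the separated molecules at ωB97M-V/def2-TZVP//B3LYP-D3(BJ)/def2-SVP in the gas phase in the series. For the two endo paths, the barrier in electronic energy above the separated molecules at ωB97M-V/def2-TZVP//B3LYP-D3(BJ)/def2-SVP in the gas phase of the endo meta path and that of the endo ortho path lie 0.4 kcal/mol apart, which counts as about the same. The endo ortho path and the endo meta path lie too close to name a winner.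

The structures of the transition states remain to be compared. Which of the two new bonds stands further along on each path? For the ortho connection, at the transition state of the exo ortho path, C5-C6 is further along than C8-C1, and at the transition state of the endo ortho path, C8-C1 is less advanced than C5-C6. For the meta connection, C8-C6 is further along than C5-C1 at the transition state of the endo meta path, and C8-C6 is further along than C5-C1 at the transition state of the exo meta path. And where on the way to the products do these saddle points stand? The transition state is early in all four paths.

Each path ends in a product of its own. The exo ortho path leads to `O=C[C@]1(F)CCC=C[C@H]1Br`, with a reaction energy of -48.6 kcal/mol in electronic energy between the separate, relaxed molecules of the two sides at ωB97M-V/def2-TZVP//B3LYP-D3(BJ)/def2-SVP in the gas phase on the exo ortho path. The endo meta path leads to `O=C[C@@]1(F)CC=C[C@@H](Br)C1`, with a reaction energy of -50.2 kcal/mol in electronic energy between the separate, relaxed molecules of the two sides at ωB97M-V/def2-TZVP//B3LYP-D3(BJ)/def2-SVP in the gas phase on the endo meta path. The endo ortho path leads to `O=C[C@@]1(F)CCC=C[C@H]1Br`, with a reaction energy of -48.2 kcal/mol in electronic energy between the separate, relaxed molecules of the two sides at ωB97M-V/def2-TZVP//B3LYP-D3(BJ)/def2-SVP in the gas phase on the endo ortho path. The exo meta path leads to `O=C[C@@]1(F)CC=C[C@H](Br)C1`, with a reaction energy of -49.2 kcal/mol in electronic energy between the separate, relaxed molecules of the two sides at ωB97M-V/def2-TZVP//B3LYP-D3(BJ)/def2-SVP in the gas phase on the exo meta path.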